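In `[O:3]=[CH:5][O:7][C@@H:8]1[CH2:9]CCCC1=O`, a six-membered ring ketone, the ring carbon C8 next to the ketone carbonyl carries a formate ester through O7, and its other ring neighbour, C9, is a plain methylene that carries H9. The reaction as drawn, with labels on the reacting atoms, is `O=C1CCC[CH2:9][C@H:8]1[O:7][CH:5]=[O:3]>>[OH:3][CH:5]=[O:7].O=C1CCC[CH:9]=[CH:8]1`. As drawn, from left to right, this step is an ester pyrolysis (syn elimination of an acid from a carboxylic or carbonic ester).

C8 bears O7, one hydrogen, the ketone carbon and C9, and it is the one stereocentre in the drawing. Three further methylene groups link C9 back round the ring to the ketone carbon, and they keep all their bonds, as does the ketone carbonyl. Beyond O7, the formate group consists of C5, which bears a hydrogen of its own, and O3, the ester's carbonyl oxygen, double-bonded to C5 and bearing nothing else.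

The changes all lie among six atoms. The C9-H9 bond breaks and the H9-O3 bond forms, which hands H9 from the ring carbon to the carbonyl oxygen of the ester. The C8-O7 bond breaks, and that takes the whole formate unit off the ring. Inside this unit, O7-C5 rises to a double bond and C5-O3 drops to a single bond. On the ring, C9-C8 rises to a double bond. At the saddle point the reacting atoms H9, O3, C5, O7, C8 and C9 form a ring of six atoms.

Two molecules come out of the step: formic acid, `O=CO`, and cyclohexenone, `O=C1C=CCCC1`, whose new ring double bond stands directly against the ketone carbonyl, with one hydrogen left on each of its two carbons.

Barriers from the reactant at its lowest located minimum, in electronic energy, in the gas phase, on geometries optimised at B3LYP-D3(BJ)/def2-SVP. This step's barrier reads 48.7 kcal/mol at B3LYP-D3(BJ)/def2-SVP and 48.0 kcal/mol at B3LYP-D3(BJ)/def2-TZVP, a move by -0.7 kcal/mol. That move has a median of -1.0 kcal/mol in its class (95 steps computed alike) and runs from -1.9 kcal/mol to 0.0 kcal/mol in eight of ten: this step lies inside that span. What to allow for on a next step of this class computed alike: 1.0 kcal/mol around the barrier at B3LYP-D3(BJ)/def2-SVP with the class's median added, as in eight of ten or more of these steps. On this step itself 48.7 kcal/mol with the median added gives 47.7 kcal/mol, 0.3 kcal/mol from the 48.0 kcal/mol at B3LYP-D3(BJ)/def2-TZVP: within that allowance; without the median added the miss is 0.7 kcal/mol; this step is itself among the 95 steps counted.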